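Which bonds change in the step `O[CH:8]=[O:10].O=[C:7]1[O:9][CH:2]1[OH:3]>>O=[C:7]([O:9][CH:2]=[O:3])[CH:8](O)[OH:10]`, and what does its barrier say about a next step of its kind? Two molecules react here: formic acid `[O:10]=[CH:8]O`, in which C8 carries a hydrogen, a hydroxyl group and a double bond to O10, and the three-membered lactone `O=[C:7]1[O:9][CH:2]1[OH:3]`, in which C7, O9 and C2 form the ring, C7 carries a carbonyl oxygen outside the ring, and C2 carries a hydrogen and the hydroxyl group O3-H3. This step is classed by the bonds that change in it: a carbon-carbon bond forms, a hydrogen-oxygen bond forms, a carbon-carbon bond breaks, a hydrogen-oxygen bond breaks, a carbon-oxygen single bond becomes a double bond and a carbon-oxygen double bond becomes a single bond; the other members are steps that start from two molecules, taken from a public data set and computed anew, that share this pattern. Of a structure only the changing bonds, and which of them have an atom in common, decide on membership; 10 non-hydrogen atoms is the largest member's size. The new C8-C7 bond joins the carbonyl carbon of the acid to the carbonyl carbon of the lactone. C8-O10 drops to a single bond, and O10 receives H3 in a new O10-H3 bond. That hydrogen comes from O3, as the O3-H3 bond breaks. C7-C2 breaks in the same step, which opens the three-membered ring, and C2-O3 rises to a double bond. At the saddle point six of the seven named atoms form a ring, and the remaining one lies outside it. The product is an open chain in which O9 links the carbonyl carbon C7 to the formyl carbon C2, and C8 now bears two hydroxyl groups and a hydrogen. Barriers from the separated molecules, in electronic energy, in the gas phase, on geometries optimised at B3LYP-D3(BJ)/def2-SVP. At B3LYP-D3(BJ)/def2-SVP this step's barrier is 32.8 kcal/mol, at ωB97M-V/def2-TZVP 39.3 kcal/mol: a move by +6.5 kcal/mol. For that change the class's median is +9.9 kcal/mol over 119 steps computed alike; eight of ten lie between +7.4 kcal/mol and +12.7 kcal/mol; this step lies under the lower end of that span. To estimate the barrier at ωB97M-V/def2-TZVP of a next step computed alike, take its barrier at B3LYP-D3(BJ)/def2-SVP, add the median of the class and keep 2.8 kcal/mol as allowance; eight of ten or more of the counted steps lay inside. Taken as it is, this step's barrier at B3LYP-D3(BJ)/def2-SVP misses the one at ωB97M-V/def2-TZVP by 6.5 kcal/mol; the class's median added gives a sum of 42.7 kcal/mol, 3.4 kcal/mol away: outside the allowance. The 119 steps counted include this step.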